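What has to be made and what has to be broken in `COc1cccc([C:4](=O)[C@@:9]2(C)[CH:8]=[CH:7][CH:2]=[CH:1]2)c1>>COc1cccc([C:4](=O)[C@@H:8]2[C:9](C)=[CH:1][CH:2]=[CH:7]2)c1`? C4-C8 has to form and C4-C9 has to break, so the carbonyl carbon C4 leaves the ring carbon C9, which also bears the methyl group, and ends up on its neighbour C8 in the same five-membered ring. The ring bonds must change as well: C9-C1 rises to a double bond and C7-C2 rises to a double bond, and C8-C7 drops to a single bond and C2-C1 drops to a single bond. The step drawn here, read from left to right, is a [1,5]-sigmatropic shift of an acyl group around a cyclopentadiene ring.

Before any energy is trusted, its level has to be known. The saddle point and the minima on both sides were optimised at B3LYP-D3(BJ)/def2-SVP in gas phase, and each further level named below is a single point on those geometries. Three things stay open. How high is the barrier at the geometry's own level? What do the other levels give for this saddle point? How far does each of those numbers stand from the first? Unless something else is named, an energy here is an electronic energy at B3LYP-D3(BJ)/def2-SVP in the gas phase, and a barrier is counted from the reactant at its lowest located minimum.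

For the climb from the reactant to the saddle point, the calculation gives a barrier of 26.7 kcal/mol in electronic energy above the reactant at its lowest located minimum at B3LYP-D3(BJ)/def2-SVP in the gas phase. Does that number hold when only the basis set changes? On those geometries, the answer is a barrier of 26.3 kcal/mol in electronic energy above the reactant at its lowest located minimum at B3LYP-D3(BJ)/def2-TZVP//B3LYP-D3(BJ)/def2-SVP in the gas phase. And a change of functional on the original basis set? On the same geometries, the result is a barrier of 26.1 kcal/mol in electronic energy above the reactant at its lowest located minimum at PBE0-D3(BJ)/def2-SVP//B3LYP-D3(BJ)/def2-SVP in the gas phase. The next level differs in functional and in basis set, and on those geometries it yields a barrier of 29.0 kcal/mol in electronic energy above the reactant at its lowest located minimum at M06-2X/6-31G(d)//B3LYP-D3(BJ)/def2-SVP in the gas phase. One functional remains, taken with two basis sets. With the basis set of the optimisation, the result is a barrier of 29.1 kcal/mol in electronic energy above the reactant at its lowest located minimum at ωB97X-D/def2-SVP//B3LYP-D3(BJ)/def2-SVP in the gas phase. With the other basis set, this saddle point carries a barrier of 28.7 kcal/mol in electronic energy above the reactant at its lowest located minimum at ωB97X-D/def2-TZVP//B3LYP-D3(BJ)/def2-SVP in the gas phase.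

Now the two sides of the reaction, taken apart from the saddle point, in the same order of levels. The geometry's own level has a reaction energy of -4.6 kcal/mol in electronic energy between the separate, relaxed molecules of the two sides at B3LYP-D3(BJ)/def2-SVP in the gas phase. The change of basis set brings a reaction energy of -4.8 kcal/mol in electronic energy between the separate, relaxed molecules of the two sides at B3LYP-D3(BJ)/def2-TZVP//B3LYP-D3(BJ)/def2-SVP in the gas phase. The change of functional brings a reaction energy of -4.6 kcal/mol in electronic energy between the separate, relaxed molecules of the two sides at PBE0-D3(BJ)/def2-SVP//B3LYP-D3(BJ)/def2-SVP in the gas phase. The level that differs in both has a reaction energy of -3.5 kcal/mol in electronic energy between the separate, relaxed molecules of the two sides at M06-2X/6-31G(d)//B3LYP-D3(BJ)/def2-SVP in the gas phase. The remaining pair opens with a reaction energy of -4.5 kcal/mol in electronic energy between the separate, relaxed molecules of the two sides at ωB97X-D/def2-SVP//B3LYP-D3(BJ)/def2-SVP in the gas phase. It closes with a reaction energy of -4.8 kcal/mol in electronic energy between the separate, relaxed molecules of the two sides at ωB97X-D/def2-TZVP//B3LYP-D3(BJ)/def2-SVP in the gas phase.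

Only now can the sceptic ask for the distance between each level and the geometry's own level, barrier by barrier. For the change of basis set, in electronic energy in the gas phase, the change from B3LYP-D3(BJ)/def2-SVP to B3LYP-D3(BJ)/def2-TZVP//B3LYP-D3(BJ)/def2-SVP moves the barrier, counted from the reactant at its lowest located minimum, by 0.4 kcal/mol, which counts as about the same. For the change of functional, in electronic energy in the gas phase, the change from B3LYP-D3(BJ)/def2-SVP to PBE0-D3(BJ)/def2-SVP//B3LYP-D3(BJ)/def2-SVP moves the barrier, counted from the reactant at its lowest located minimum, by 0.6 kcal/mol, which counts as about the same. For the level that differs in functional and basis set, in electronic energy in the gas phase, the change from B3LYP-D3(BJ)/def2-SVP to M06-2X/6-31G(d)//B3LYP-D3(BJ)/def2-SVP raises the barrier, counted from the reactant at its lowest located minimum, by 2.3 kcal/mol. The remaining functional comes in twice. On the basis set of the optimisation, in electronic energy in the gas phase, the change from B3LYP-D3(BJ)/def2-SVP to ωB97X-D/def2-SVP//B3LYP-D3(BJ)/def2-SVP raises the barrier, counted from the reactant at its lowest located minimum, by 2.5 kcal/mol. On the other basis set, in electronic energy in the gas phase, the change from B3LYP-D3(BJ)/def2-SVP to ωB97X-D/def2-TZVP//B3LYP-D3(BJ)/def2-SVP raises the barrier, counted from the reactant at its lowest located minimum, by 2.0 kcal/mol.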